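Let us begin at the reactant end of the path, with the two molecules as drawn side by side on the board. On the left we write `[CH:3]#[N+:9][NH-:8]`, and on the right `C1CC1[C:6]#[CH:7]`. The step drawn here, read from left to right, is a 1,3-dipolar cycloaddition of a nitrile imine to an alkyne.

We read the left structure atom by atom. C3 carries one hydrogen and shares a triple bond with N9. N9 carries a formal plus charge. N8, bonded to N9, carries a hydrogen and a formal minus charge. That makes a chain of three heavy atoms, with C3 and N8 as its two ends. Now the right structure. C6 and C7 share a triple bond, C7 carries one hydrogen, and C6 carries a ring of three carbons.

Across the arrow we write `C1CC1[c:6]1[nH:8][n:9][cH:3][cH:7]1`. The product is drawn with a five-membered ring. We walk round it: C3 to N9, N9 to N8, N8 to C6, C6 to C7, C7 back to C3. The three-carbon ring stays on C6, and the hydrogen stays on N8. Comparing the two sides of the arrow, we find two new bonds: C3-C7 forms and N8-C6 forms. Each end of the chain meets one end of the triple bond: C3 meets C7, the end with the hydrogen, and N8 meets C6, the end with the three-carbon ring. The atom pairs N9 and N8, C3 and N9, C7 and C6 are bonded on both sides of the arrow. The formal charges on N9 and N8 are gone on the right.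

That leaves three things to follow along the path. Where does the transition state lie? How high does it stand? And do the bonds change together or one after the other?

We need two conventions on the board now. Unless something else is named, an energy here is an electronic energy at B3LYP-D3(BJ)/def2-SVP in the gas phase, and a barrier is counted from the complex of the two partners. Bond orders are Wiberg bond orders in the IAO basis and charges are IAO charges.

On the path we keep our eyes on two pairs of atoms, C3 with C7 and N8 with C6. In the calculation, at 2% of the stretch of the path in which the bonds change the electronic energy at B3LYP-D3(BJ)/def2-SVP in the gas phase is 9.9 kcal/mol above the complex of the two partners, with C3-C7 at 2.56 Å (bond order 0.08), N8-C6 at 2.64 Å (0.07).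

Now we move on to the saddle point and ask for its place. The transition state lies at 20% of the stretch of the path in which the bonds change. How high does it stand? The climb comes out as a 12.9 kcal/mol barrier in electronic energy above the complex of the two partners at B3LYP-D3(BJ)/def2-SVP in the gas phase. Beside that we write a 14.3 kcal/mol barrier in electronic energy above the complex of the two partners at ωB97M-V/def2-TZVP//B3LYP-D3(BJ)/def2-SVP in the gas phase. How do the bond changes stand there? Judged by how far the bond changes have come, the transition state is early.

Then comes our third question, on how the changes share the path. Along the path the bonds change in one stage. We mark one place on the board for each new bond. C3-C7 is half changed at 44% of the stretch of the path in which the bonds change, and N8-C6 is half changed at 56% of that stretch.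

We go on along the stretch and look once more at the same four atoms. For these atoms, at 97% of the stretch of the path in which the bonds change the electronic energy at B3LYP-D3(BJ)/def2-SVP in the gas phase is 88.7 kcal/mol below the complex of the two partners, with C3-C7 at 1.45 Å (bond order 1.26), N8-C6 at 1.48 Å (1.15). The point at 97% of that stretch is not the path's end: its energy stands 14.9 kcal/mol above the minimum at the product end of the path. The calculation gives a reaction energy of -103.6 kcal/mol in electronic energy between the minima at the two ends of the path at B3LYP-D3(BJ)/def2-SVP in the gas phase.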